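For the step `CO[C:1](/[CH:8]=[CH:7]/COC[CH:9]=[CH2:4])=[CH2:5]>>CO[C:1]1=[CH:8][C@@H:7]2COC[C@@H:9]2[CH2:4][CH2:5]1`, the question is how long the two forming bonds are at the transition state, where on the path that point lies, and how high the barrier is.

At first sight of the structures, the forecaster reasoned that the methoxy group on C1 should raise the electron density of the diene. As drawn, from left to right, this step is an intramolecular Diels-Alder reaction. The drawing settles the parts. The diene runs through C5, C1, C8 and C7, with the methoxy group on the internal carbon C1. The alkene joins C9 to the terminal carbon C4. A chain of three atoms, with the ether oxygen at its centre, links C7 to C9. Two bonds form, C7-C9 and C5-C4. As drawn, C8-C1 rises to a double bond, while C7-C8, C1-C5 and C9-C4 each drop to a single bond. The product carries an all-carbon six-membered ring fused to a five-membered ring that holds the oxygen.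

The forecaster judged the alkene unactivated and expected a modest orbital interaction. It expected a barrier in the range of ordinary thermal cycloadditions. It reasoned that the tether should remove most of the entropic cost of bringing the two ends together. The forecaster concluded that the barrier should lie slightly under that of a comparable intermolecular case. It expected the frontier orbital to gather at the terminus C5. The forecaster reasoned that this polarisation should favour a short C5-C4 distance. It thought that the tether would keep the C7-C9 distance long. It pictured the transition state roughly midway between reactant and product, and it concluded that the saddle point would be central.

Now to the geometry of the saddle point, starting at the methylene end of the diene. The optimised structure has C5-C4 measuring 2.19 Å at the transition state. The forecast of 2.18 Å for C5-C4 is 0.01 Å shorter than the calculated value and counts as a hit. At the ring-fusion end, the same structure has C7-C9 measuring 2.27 Å. The forecast of 2.38 Å for C7-C9 is 0.11 Å longer than the calculated value and counts as a hit. C7-C9 at the transition state, 2.27 Å, is longer than C5-C4, 2.19 Å. The finished skeleton has C7-C9 measuring 1.54 Å at the product end of the path and C5-C4 measuring 1.53 Å.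

How far have the bonds come at the saddle point? The bond orders are of Wiberg's kind, in the IAO basis and the charges are IAO charges, at B3LYP-D3(BJ)/def2-SVP. The forming bonds show a C7-C9 bond order of 0.32 at the transition state and a C5-C4 bond order of 0.41. Within the diene the structure shows a C8-C1 bond order of 1.32, a C7-C8 bond order of 1.51 and a C1-C5 bond order of 1.41. The alkene carries a C9-C4 bond order of 1.51. C7-C9 has covered 33% of the way to its product bond order, and C5-C4 has covered 40% of the way to its product bond order. The two forming bonds have made 36% of their change in bond order on average. The pair shows a synchronicity of 0.89 at the transition state. The path has a single stage. The blind forecast that the transition state would be central does not hold: the saddle point is early.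

Energy comes at the end of this answer. Unless the sentence names something else, read every energy as free energy (harmonic, 1 M) at ωB97M-V/def2-TZVP on geometries from B3LYP-D3(BJ)/def2-SVP in the gas phase and every barrier as measured from the reactant at its lowest located minimum. Across the whole step, the calculation gives a reaction energy of -32.5 kcal/mol at ωB97M-V/def2-TZVP//B3LYP-D3(BJ)/def2-SVP in the gas phase, in free energy (harmonic, 1 M), between the reactant and the product, each at its lowest located minimum. For the climb to the saddle point, with the saddle point and the minima on both sides kept as optimised at B3LYP-D3(BJ)/def2-SVP, the barrier in free energy (harmonic, 1 M) above the reactant at its lowest located minimum in the gas phase comes to 27.4 kcal/mol at B3LYP-D3(BJ)/def2-SVP, 31.9 kcal/mol at B3LYP/6-31G(d), 29.8 kcal/mol at B3LYP-D3(BJ)/def2-TZVP, 26.5 kcal/mol at PBE0-D3(BJ)/def2-TZVP and 32.7 kcal/mol at ωB97M-V/def2-TZVP. The blind forecast of 29.0 kcal/mol for the barrier in free energy (harmonic, 1 M) above the reactant at its lowest located minimum at ωB97M-V/def2-TZVP//B3LYP-D3(BJ)/def2-SVP in the gas phase lies 3.7 kcal/mol under the calculated value.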